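The bonds to be made and broken can be read off `CO[B:7](OC)[CH2:3][C:2](COC(C)=O)=[O:8]>>CO[B:7](OC)[O:8][C:2](COC(C)=O)=[CH2:3]`: B7-O8 forms and B7-C3 breaks.

The step drawn here, read from left to right, is a 1,3-shift of boron from carbon to oxygen in an alpha-boryl ketone.

What is the molecule on the left? It is a ketone whose carbonyl carbon C2 carries O8 by a double bond. On one side, C2 is joined to the methylene carbon C3, which holds boron B7 and two hydrogens. On the other side, C2 is joined to a second methylene carbon, whose oxygen belongs to an acetate ester. B7 carries two methoxy groups besides C3, giving it one carbon and two oxygen atoms as neighbours.

What is the molecule on the right? It is an enol borate. B7 has three oxygen neighbours, the two methoxy oxygens and O8, and no carbon neighbour.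

What becomes of the atoms between the boron's old and new partners? C2-O8 drops to a single bond, and O8 is the link between C2 and B7. C3-C2 rises to a double bond, and C3 is a terminal methylene end bearing two hydrogens.

By reaction energy is meant the difference between the reactant and the product, each at its lowest located minimum; one set of geometries, optimised at B3LYP-D3(BJ)/def2-SVP, serves both levels; the comparison is of electronic energies in the gas phase.

This step's reaction energy is -11.3 kcal/mol at M06-2X/def2-TZVP and -8.1 kcal/mol at ωB97M-V/def2-TZVP; the shift is +3.2 kcal/mol.

Within the class, over 68 counted steps, shifts run from +2.5 kcal/mol to +3.6 kcal/mol in eight cases of ten, with a median of +2.8 kcal/mol; among those counted, this step lies inside that span.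

Given a further step of the class, the reaction energy at ωB97M-V/def2-TZVP is estimated as the one at M06-2X/def2-TZVP plus 2.8 kcal/mol; the margin is 0.8 kcal/mol (how far the span above reaches from its median); such a margin covers the move from one level to the other and says nothing of the error left at the second.

On this step: -11.3 kcal/mol plus 2.8 kcal/mol gives -8.5 kcal/mol; the calculation at ωB97M-V/def2-TZVP has -8.1 kcal/mol, a gap of 0.4 kcal/mol, inside the margin.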